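How does the ring in `F[C@@H:2]1[CH:7]=[CH:8][S:4]1>>F/[CH:2]=[CH:7]/[CH:8]=[S:4]` come open, and what does the calculation say about that step?

Begin with the bonds, reading from the drawing. S4-C2 breaks. Around it the drawn bonds rearrange: C7-C2 rises to a double bond, S4-C8 rises to a double bond, and C8-C7 drops to a single bond. The step drawn here, read from left to right, is a four-electron ring opening of a 2H-thiete. The reactant is a four-membered ring with one sulfur atom and three carbon atoms. C2 carries the fluorine and one hydrogen, and it is one of the two ends of the bond that has to go; S4 is the other end. C7 and C8 each bear one hydrogen and hold the ring's double bond.

One note on terms before we go on: by bond order is meant the Wiberg bond order in the IAO basis, by charge the IAO charge, at B3LYP-D3(BJ)/def2-SVP. Now the open questions. How long is S4-C2 at the transition state? How far has it gone in its change, and where do the neighbouring bonds stand by then? Which end of the parting bond takes up electrons? Where does the saddle point lie between the two drawn structures, and does the path pause anywhere on the way? How high is the climb, and where does the step end?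

Take the length. The optimised structures have S4-C2 measuring 1.90 Å at the reactant end of the path and S4-C2 measuring 2.43 Å at the transition state. As for bond order, S4-C2 stands at 48% of its change in bond order, with an S4-C2 bond order of 0.55. Its neighbours in the ring show an S4-C8 bond order of 1.38, a C7-C2 bond order of 1.27 and a C8-C7 bond order of 1.56.

Now the electrons, looking at each end of the parting bond in turn. The calculation assigns a charge of 0.08 e on S4 at the reactant end of the path and a charge of -0.07 e on S4 at the transition state. The carbon end has a charge of 0.14 e on C2 at the reactant end of the path and a charge of 0.24 e on C2 at the transition state.

As for the place of this structure on the path, the saddle point is central, and the path runs in one stage.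

Turning to the energy, energies are given in electronic energy at ωB97M-V/def2-TZVP//B3LYP-D3(BJ)/def2-SVP in the gas phase and a barrier is counted from the reactant at its lowest located minimum, unless something else is named. The climb to the saddle point comes out as a 20.7 kcal/mol barrier in electronic energy above the reactant at its lowest located minimum at ωB97M-V/def2-TZVP//B3LYP-D3(BJ)/def2-SVP in the gas phase. The step ends at `F/C=C/C=S`, with a -6.1 kcal/mol reaction energy in electronic energy between the reactant and the product, each at its lowest located minimum at ωB97M-V/def2-TZVP//B3LYP-D3(BJ)/def2-SVP in the gas phase.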